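What sits on the reacting atoms? In `CC[CH:9]=[N+:1]=[N-:3]`, C9 carries an ethyl group and one hydrogen and is joined to N1, which is joined to the terminal N3. In `C[C:6]#[C:5]c1ccccn1`, the triple bond C5-C6 has a pyridyl ring on C5 and a methyl group on C6. What must change? The drawn product is `CC[C@@H:9]1[N:1]=[N:3][C:6](C)=[C:5]1c1ccccn1`, which holds a ring of five atoms: C9, N1, N3, C6 and C5. C9-C5 forms, N3-C6 forms, C9-N1 drops to a single bond and C5-C6 drops to a double bond.

As drawn, from left to right, this step is a 1,3-dipolar cycloaddition of a diazo compound to an alkyne.

What could be said before any energy is known? The forecaster reasoned that the ethyl group on C9 would make the diazo carbon a better nucleophilic partner. It reasoned that the pyridyl ring on C5 would lower the empty frontier orbital of the alkyne. The methyl group on C6 should cost a bit of barrier. The forecaster judged that an alkyne with one such ring would need more than a strongly activated alkyne. The forecaster expected the exchange of two pi bonds for two sigma bonds to govern the reaction energy, along with the ring closure. It expected the reaction to run strongly downhill, with the product double bond conjugated to the pyridyl ring.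

What are the terms of the count? Unless the sentence names something else, read every energy as electronic energy at ωB97M-V/def2-TZVP on geometries from B3LYP-D3(BJ)/def2-SVP in the gas phase and every barrier as measured from the separated molecules. How high is the saddle point? The calculation finds a 12.1 kcal/mol barrier at ωB97M-V/def2-TZVP//B3LYP-D3(BJ)/def2-SVP in the gas phase, in electronic energy, above the separated molecules. The blind forecast of 17.5 kcal/mol for the barrier in electronic energy above the separated molecules at ωB97M-V/def2-TZVP//B3LYP-D3(BJ)/def2-SVP in the gas phase was 5.4 kcal/mol too high.

Is that bare figure the whole answer? Zero-point energy is the vibrational energy that a molecule keeps even at absolute zero. With that term included, the climb comes out as a 13.3 kcal/mol barrier at ωB97M-V/def2-TZVP//B3LYP-D3(BJ)/def2-SVP in the gas phase, in electronic energy with zero-point energy, above the separated molecules. Enthalpy brings a 12.7 kcal/mol barrier at ωB97M-V/def2-TZVP//B3LYP-D3(BJ)/def2-SVP in the gas phase, in enthalpy, above the separated molecules. What of free energy? Here the calculation has a 27.7 kcal/mol barrier at ωB97M-V/def2-TZVP//B3LYP-D3(BJ)/def2-SVP in the gas phase, in free energy (harmonic, 1 atm), above the separated molecules. Low modes after Grimme give a 27.4 kcal/mol barrier at ωB97M-V/def2-TZVP//B3LYP-D3(BJ)/def2-SVP in the gas phase, in free energy (low modes after Grimme, 1 atm), above the separated molecules. Does the standard state matter? The harmonic treatment now yields a 25.8 kcal/mol barrier at ωB97M-V/def2-TZVP//B3LYP-D3(BJ)/def2-SVP in the gas phase, in free energy (harmonic, 1 M), above the separated molecules. Low modes after Grimme on that same state yield a 25.5 kcal/mol barrier at ωB97M-V/def2-TZVP//B3LYP-D3(BJ)/def2-SVP in the gas phase, in free energy (low modes after Grimme, 1 M), above the separated molecules.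

From where should the count start? The two partners also form a complex, and that minimum offers a 17.2 kcal/mol barrier at ωB97M-V/def2-TZVP//B3LYP-D3(BJ)/def2-SVP in the gas phase, in electronic energy, above the complex of the two partners. In free energy, the same start offers a 20.4 kcal/mol barrier at ωB97M-V/def2-TZVP//B3LYP-D3(BJ)/def2-SVP in the gas phase, in free energy (harmonic, 1 atm), above the complex of the two partners.

Where does the step lead? The path spans a -56.2 kcal/mol reaction energy at ωB97M-V/def2-TZVP//B3LYP-D3(BJ)/def2-SVP in the gas phase, in electronic energy, between the minima at the two ends of the path. The same path shows a -50.6 kcal/mol reaction energy at B3LYP-D3(BJ)/def2-SVP in the gas phase, in electronic energy, between the minima at the two ends of the path. The two sides show a -61.8 kcal/mol reaction energy at ωB97M-V/def2-TZVP//B3LYP-D3(BJ)/def2-SVP in the gas phase, in electronic energy, between the separate, relaxed molecules of the two sides. The blind forecast of -50.0 kcal/mol for the reaction energy in electronic energy between the separate, relaxed molecules of the two sides at ωB97M-V/def2-TZVP//B3LYP-D3(BJ)/def2-SVP in the gas phase was 11.8 kcal/mol too high.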